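`COC(=O)[CH:1]=[N+:6]=[N-:3].CC[C:8](C)=[CH2:5]`

Five atoms make up the ring in which the bonds change: C1, N6 and N3 of the diazo ester, then C8 and C5 of the alkene, with C5 closing back on C1. In the transition state, the ester carbonyl group is s-trans to the reacting C1-N6 double bond. The diazo compound is methyl diazoacetate, `COC(=O)[CH:1]=[N+:6]=[N-:3]`. Its chain of three atoms runs from C1 through N6 to the terminal N3; as drawn, N6 carries a formal positive charge and N3 a formal negative charge. C1 carries one hydrogen and the methyl ester group. The alkene, `CC[C:8](C)=[CH2:5]`, has a terminal methylene carbon, C5, with two hydrogens, doubly bonded to C8. C8 has no hydrogen; it carries a methyl group and an ethyl group. The whole reaction is drawn as `COC(=O)[CH:1]=[N+:6]=[N-:3].CC[C:8](C)=[CH2:5]>>CC[C@:8]1(C)[N:3]=[N:6][C@@H:1](C(=O)OC)[CH2:5]1`. C1-C5 forms between the diazo carbon and the methylene end, and, in the same step, N3-C8 forms between the terminal nitrogen and the substituted alkene carbon. C1-N6 drops to a single bond, and C5-C8 drops to a single bond. The drawn product, `CC[C@:8]1(C)[N:3]=[N:6][C@@H:1](C(=O)OC)[CH2:5]1`, is a neutral pyrazoline. Its ring runs through C1, N6, N3, C8 and C5, and a double bond joins the two nitrogens, neither of which carries hydrogen. C1 is now a ring carbon with four single bonds: to N6, to C5, to its hydrogen and to the ester carbon. The ester group stays whole and stands outside the ring, on the carbon next to N6. C5 remains a methylene group, now lying in the ring between C1 and C8. C8 is a quaternary ring carbon, bonded to N3 and C5, and keeps its methyl and ethyl groups outside the ring, on the carbon next to N3. C1 and C8 each bear four different substituents, and the product is drawn with both as defined stereocentres. As drawn, this reaction is a 1,3-dipolar cycloaddition of a diazo compound to an alkene; a card of that class is counted over 55 such reactions that we have computed ourselves, each with a path that joins its two ends; all of them are computed here along the path that bonds the substituted carbon of the alkene to the nitrogen end of the dipole, pair a diazo compound with a 1,1-disubstituted alkene, and vary in the group on the diazo carbon and in the second group on the carbon that bears a methyl group. At ωB97M-V/def2-TZVP//B3LYP-D3(BJ)/def2-SVP in the gas phase, all energies are electronic; a barrier counts from the separated molecules. From 11.4 kcal/mol to 22.4 kcal/mol run the middle eight tenths of the card's barriers; the median of all is 16.9 kcal/mol. As an estimate for a member left out, the median of the others has a mean absolute error of 3.8 kcal/mol; for 31% of the members it lies within two kcal/mol. For this reaction the estimate, the median of the other members, is 16.7 kcal/mol. Calculated, the barrier is 20.4 kcal/mol. That lies inside the span of the card's middle eight tenths. The estimate is 3.7 kcal/mol too low; this miss is about as large as the card's mean error, 3.8 kcal/mol. At the saddle point, for C1-C5 eight of ten of the card's reactions have 2.11 Å to 2.24 Å, the card estimates 2.19 Å, and the calculation gives 2.23 Å; for N3-C8 eight of ten of the card's reactions have 2.21 Å to 2.47 Å, the card estimates 2.33 Å, and the calculation gives 2.21 Å. By how far its bonds have changed, this is an early transition state.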